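`Cl[C:2]#[N+:5][O-:3].C[C:7](c1ccc(OC(F)(F)F)cc1)=[S:4]`

Question: for the step drawn here, which bonds are new, which are gone, and what margin belongs on a further step of its class?

A chlorine atom sits on C2 of the nitrile oxide, and C7 of the thiocarbonyl compound bears a methyl group and a benzene ring with a trifluoromethoxy group para to C7: `Cl[C:2]#[N+:5][O-:3].C[C:7](c1ccc(OC(F)(F)F)cc1)=[S:4]>>C[C@:7]1(c2ccc(OC(F)(F)F)cc2)[O:3][N:5]=[C:2](Cl)[S:4]1`. The step drawn here, read from left to right, is a 1,3-dipolar cycloaddition of a nitrile oxide to a thiocarbonyl group.

The nitrile oxide is a chain of three atoms, C2, N5 and O3, with a triple bond between C2 and N5, a formal positive charge on N5 and a formal negative charge on O3. The thiocarbonyl compound is a thioketone: S4 is bonded to C7 alone, by a double bond, and the methyl group and the benzene ring are the other two neighbours of C7. The product is one neutral molecule with a ring of five atoms, in the order C7, O3, N5, C2, S4.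

Two bonds form: C2-S4 joins the carbon end of the nitrile oxide to sulfur, and O3-C7 joins its oxygen end to the thiocarbonyl carbon. No bond is gone outright. C2-N5 drops to a double bond, and S4-C7 drops to a single bond. The formal charges on N5 and O3 are absent from the product. In the product C2 has three neighbours: chlorine, S4 and N5. C7 has four different neighbours, the methyl group, the benzene ring, O3 and S4, and is drawn as a stereocentre of one configuration.

Both levels are run on one set of geometries, from B3LYP-D3(BJ)/def2-SVP; all energies are electronic energies in the gas phase; reaction energies are differences between the separate, relaxed molecules of the two sides. From B3LYP/def2-SVP to B3LYP-D3(BJ)/def2-SVP this step's reaction energy goes from -37.4 kcal/mol to -44.8 kcal/mol, a shift of -7.4 kcal/mol. For this class (71 counted steps), the same change of level shifts the reaction energy by -6.8 kcal/mol in the median, by -7.9 kcal/mol to -5.3 kcal/mol in eight of ten; this step is among those counted and lies inside that span. As to a further step of the class, the reaction energy at B3LYP-D3(BJ)/def2-SVP is estimated as the one at B3LYP/def2-SVP less 6.8 kcal/mol, with a margin of 1.5 kcal/mol, as far as that span reaches from the median; it is the shift's spread that the margin measures: how near either level comes to the true value is another matter. Worked on this step, -37.4 kcal/mol less 6.8 kcal/mol makes -44.2 kcal/mol; the value computed at B3LYP-D3(BJ)/def2-SVP is -44.8 kcal/mol, 0.6 kcal/mol away, inside the margin. This step's reaction energy is better taken from ωB97M-V/def2-TZVP, which on the same geometries gives -54.7 kcal/mol.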